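Two bonds have to be made and none has to be broken in `C/[N:7]=[N+:9](\C)[N-:1]c1cccc(Cl)c1.C[C:4]#[CH:6]>>C[N:7]1[N:9](C)[N:1](c2cccc(Cl)c2)[CH:6]=[C:4]1C`: N7-C4 and N1-C6 are the new bonds on the product side. As drawn, from left to right, this step is a 1,3-dipolar cycloaddition of an azimine to an alkyne.

What are the two molecules on the left? The azimine is an open chain of three nitrogens, N7, N9 and N1. N7 carries a methyl group and is joined to N9 by a double bond. N9 carries another methyl group and the formal positive charge. N1 carries the formal negative charge and a meta-chlorophenyl ring. The alkyne is propyne, with a methyl group on C4 and a hydrogen on C6.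

What stands on the right? There is one neutral molecule, `CC1=CN(c2cccc(Cl)c2)N(C)N1C`. Its ring has five atoms: three nitrogens in a row and two carbons.

Which drawn bonds between the reacting atoms differ in order between the two sides? N7-N9 drops to a single bond. C4-C6 is a triple bond in the alkyne and a double bond in the product.

Which groups meet at the new bonds? The bond N7-C4 joins a nitrogen bearing a methyl group to a carbon bearing a methyl group. The bond N1-C6 joins the nitrogen bearing the meta-chlorophenyl ring to the carbon bearing the hydrogen.

Only the level of the energy changes: the geometries are those of B3LYP-D3(BJ)/def2-SVP; a reaction energy is the difference between the separate, relaxed molecules of the two sides; all energies are electronic energies in the gas phase. This step's reaction energy is -47.6 kcal/mol at B3LYP/def2-SVP and -55.3 kcal/mol at B3LYP-D3(BJ)/def2-SVP: a shift of -7.7 kcal/mol. Over 413 counted steps of this class, shifts run from -9.8 kcal/mol to -6.8 kcal/mol in eight cases of ten, with a median of -8.1 kcal/mol; among those counted, this step lies inside that span. On a further step of the class, the class's rule gives its reaction energy at B3LYP-D3(BJ)/def2-SVP as the one at B3LYP/def2-SVP less 8.1 kcal/mol; the margin is 1.7 kcal/mol, as far as that span reaches from the median; what the margin covers is the shift's spread among the counted steps, not the error of either level. Worked on this step, -47.6 kcal/mol less 8.1 kcal/mol makes -55.7 kcal/mol; the value computed at B3LYP-D3(BJ)/def2-SVP is -55.3 kcal/mol; the difference, 0.4 kcal/mol, is inside the margin.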